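`CC(=O)[N-:6][N+:1](C)=[CH2:8].C1CC1[CH:9]=[CH2:3]>>CC(=O)[N:6]1[N:1](C)[CH2:8][CH2:3][C@@H:9]1C1CC1`

`CC(=O)[N-:6][N+:1](C)=[CH2:8].COC(=O)O[CH:9]=[CH2:3]>>COC(=O)O[C@H:9]1[N:6](C(C)=O)[N:1](C)[CH2:8][CH2:3]1`

Each of the two reactions drawn here, read from left to right, is a 1,3-dipolar cycloaddition of an azomethine imine to an alkene.

Both the cyclopropyl member and the methoxycarbonyloxy member start from the same azomethine imine, in which N1 carries a methyl group and a formal positive charge and is double-bonded to the methylene carbon C8, while its neighbour N6 carries an acetyl group and the formal negative charge. The other molecule in each case is a monosubstituted alkene, with a methylene end C3 double-bonded to the methine carbon C9. In both reactions two new bonds form: C8-C3 forms between the two methylene carbons, and N6-C9 forms between the anionic nitrogen and the substituted alkene carbon. No bond breaks outright; C8-N1 drops to a single bond, C3-C9 drops to a single bond, and the formal charges on N1 and N6 are gone. The one group that is changed sits on C9, an atom that gains a bond: a cyclopropyl ring, attached through one of its carbons, in the cyclopropyl member, and a methoxycarbonyloxy group, attached through an oxygen, in the methoxycarbonyloxy member. Each product is a saturated five-membered ring of N6, N1, C8, C3 and C9, with the acetyl group on N6, the methyl group on N1 and the changed group on C9.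

One set of geometries, from B3LYP-D3(BJ)/def2-SVP, serves both kinds of energy, and the harmonic frequencies come from there too; for either member a barrier is the height above the separated molecules; at 1.0 kcal/mol or less a gap counts as too close to call; the numbers compared are barriers at B3LYP-D3(BJ)/def2-SVP in the gas phase; the free energies are for 298.15 K, each molecule taken as an ideal gas at 1 atm; the free energy, unlike the electronic energy, counts that two separate molecules give up free motion to reach one saddle point. Each member's transition state is the endo one; the exo paths are not compared here.

In electronic energy one finds a barrier of 5.7 kcal/mol for the cyclopropyl member and of 5.9 kcal/mol for the methoxycarbonyloxy member; with 0.2 kcal/mol between the two, the barriers are too close to call.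

In free energy, the cyclopropyl member has a barrier of 19.8 kcal/mol and the methoxycarbonyloxy member one of 21.4 kcal/mol: the two lie 1.6 kcal/mol apart, and the cyclopropyl member has the lower barrier.

Between electronic energy and free energy the two barriers move by +14.1 kcal/mol (the cyclopropyl member) and +15.5 kcal/mol (the methoxycarbonyloxy member); taken as the methoxycarbonyloxy member's barrier less the cyclopropyl member's, the gap is +0.2 kcal/mol in electronic energy and +1.6 kcal/mol in free energy, a move of 1.4 kcal/mol.

With 66 pairs of 96 reactions of this class counted, barriers move by 15.1 kcal/mol in the median, gaps by 0.5 kcal/mol, each taken without its sign; in eight of ten pairs the gap moves by 1.0 kcal/mol at most; of the 42 pairs whose gap is called in electronic energy, the order in free energy is the same in 38, the reverse in none and too close to call in 4; the count takes in this pair too.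

As for a further pair of this class, the gap in electronic energy stands for the gap in free energy, give or take 1.0 kcal/mol in eight cases of ten; a single barrier is another matter: its median move, 15.1 kcal/mol, is at least twice the gap's, 0.5 kcal/mol; these numbers are on the change of the kind of energy alone, not on how true the harmonic treatment is.

Worked on this pair: a move of 1.4 kcal/mol, beyond the allowance of 1.0 kcal/mol; in electronic energy the two are too close to call; in free energy the cyclopropyl member has the lower barrier.

How often such an estimate holds was counted on some computed cases of the class; for further cases it may hold less often.

B3LYP-D3(BJ)/def2-SVP puts the electronic barriers too low: on the same geometries ωB97M-V/def2-TZVP gives 10.9 kcal/mol for the cyclopropyl member and 14.4 kcal/mol for the methoxycarbonyloxy member. By those values the cyclopropyl member has the lower barrier.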